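Let us put both structures on the board and read them slowly. On the left we have `C[CH:8](C)[N+:9](C)(CN)[O-:3]`, on the right `C[CH:8](C)[O:3][N:9](C)CN`. N9 carries four substituents and a formal positive charge: the isopropyl carbon C8, a methyl group, an aminomethyl group, and the oxygen O3, which holds the formal negative charge. C8 itself is a secondary carbon with two methyl groups and one hydrogen. In the product both formal charges are gone, N9 has three substituents, and O3 sits between C8 and N9.

What has to happen, then, can be read directly from the two drawings. C8-N9 breaks. C8-O3 forms. The link between N9 and O3 is drawn as a single bond on both sides, so the isopropyl group moves from nitrogen to the neighbouring oxygen while that link stays in place. The methyl group and the aminomethyl group stay on N9 throughout, and the two methyl groups stay on C8.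

That leaves us with the questions that the drawings leave open. Where on the path does the transition state lie? How long are the two changing bonds there, and how much bonding does C8 keep to each neighbour? Do the bonds change in one go or in separate episodes? And how high is the climb?

We need two conventions on the board. On the bonding, the bond orders are of Wiberg's kind, in the IAO basis. On the energies, unless something else is named, an energy here is an electronic energy at B3LYP-D3(BJ)/def2-SVP in the gas phase, and a barrier is counted from the minimum at the reactant end of the path.

Now we walk along the path from the reactant end and stop at the top. The thing to look at there is C8, held between the nitrogen it is leaving and the oxygen it is going to. The calculation finds that at 36% of the stretch of the path in which the bonds change the electronic energy at B3LYP-D3(BJ)/def2-SVP in the gas phase is 55.2 kcal/mol above the minimum at the reactant end of the path, with C8-O3 at 1.96 Å (bond order 0.36), C8-N9 at 1.89 Å (0.43). As for the location of the saddle point, the transition state lies at 36% of the stretch of the path in which the bonds change, and judged by how far the bond changes have come, the transition state is central.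

Next we ask about each bond separately, namely where along the stretch its own change is midway. For the bond to oxygen, C8-O3 reaches half of its change at 47% of the stretch of the path in which the bonds change. For the bond to nitrogen, C8-N9 reaches half of its change at 35% of that stretch. On the question of episodes, along the path the bonds change in one stage.

How high is the climb? The path's own top corresponds to a barrier in electronic energy above the minimum at the reactant end of the path at B3LYP-D3(BJ)/def2-SVP in the gas phase that comes to 55.2 kcal/mol. A single-point energy on the same geometries gives a barrier in electronic energy above the minimum at the reactant end of the path at ωB97M-V/def2-TZVP//B3LYP-D3(BJ)/def2-SVP in the gas phase that comes to 56.6 kcal/mol.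

Finally we go on toward the product end and look once again at C8, now asking what remains of its contact with N9 and what the contact with O3 has become. In the computed path, at 93% of the stretch of the path in which the bonds change the electronic energy at B3LYP-D3(BJ)/def2-SVP in the gas phase is 24.7 kcal/mol above the minimum at the reactant end of the path, with C8-O3 at 1.68 Å (bond order 0.85), C8-N9 at 2.09 Å (0.03).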